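Which bonds change in `C[Si](C)(C)O[C:3]1=[CH:1][CH2:9][S:8](=O)(=O)[C@@H:2]1C>>C[Si](C)(C)O/[C:3](=[CH:2]\C)[CH:1]=[CH2:9].O=[S:8]=O`, and what does the calculation say about its barrier?

C2-S8 and C9-S8 are the two bonds that have to break, and no new connection between atoms is made. The other changes lie along the carbon chain: C2-C3 rises to a double bond, C1-C9 rises to a double bond, and C3-C1 drops to a single bond. The step drawn here, read from left to right, is a cheletropic loss of sulfur dioxide from a 3-sulfolene to a diene.

Let us read the reactant atom by atom. It is a five-membered ring whose members run C3, C1, C9, S8, C2 and back to C3. The ring's one carbon-carbon double bond is C3-C1. C3 carries a trimethylsilyloxy group through its oxygen, so the ring holds a silyl enol ether. C1 bears one hydrogen. C9 is a methylene carbon between C1 and S8. S8 is the sulfone sulfur: it has two doubly bonded oxygens and is bonded to both C9 and C2. C2 bears one hydrogen and a methyl group, and it is the ring's one stereocentre as drawn. The silicon with its three methyl groups stays on its oxygen, and that oxygen stays on C3.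

Two molecules come out of the step. S8 leaves with its two oxygens as sulfur dioxide, `O=S=O`. The other is the open-chain diene `[CH2:9]=[CH:1]/[C:3](=[CH:2]/C)O[Si](C)(C)C`, with its new double bonds on either side of C3, which keeps the silyloxy group. C9 is now a methylene end, and C2 bears its hydrogen and methyl group on the new double bond.

Both barriers are electronic energies in the gas phase, counted from the reactant at its lowest located minimum, on geometries from B3LYP-D3(BJ)/def2-SVP. At M06-2X/def2-TZVP this step's barrier is 28.2 kcal/mol, at ωB97M-V/def2-TZVP 30.2 kcal/mol: a move by +2.0 kcal/mol. For that change the class's median is +2.1 kcal/mol over 477 steps computed alike; eight of ten lie between +1.7 kcal/mol and +2.7 kcal/mol; this step lies inside that span. For a next step of this class computed alike: add the class's median to the barrier at M06-2X/def2-TZVP and allow for 0.6 kcal/mol: so near the sum came to the barrier at ωB97M-V/def2-TZVP in eight of ten or more of these steps. For this step the sum is 30.3 kcal/mol and the barrier at ωB97M-V/def2-TZVP 30.2 kcal/mol: 0.1 kcal/mol apart, within the allowance.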